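Start with the drawing of the starting material, `c1coc(/[CH:4]=[CH:2]\[CH2:8][O:9][CH:5]=[CH2:3])c1`. A furan ring hangs on C4. C4 is doubly bonded to C2, and C2 carries the methylene C8. C8 is tied through the ether oxygen O9 to a vinyl group, C5 and its terminal methylene C3. So this is an allyl vinyl ether with a furyl group at the outer end of the allyl part.

The product is `c1coc([C@H:4]([CH2:3][CH:5]=[O:9])[CH:2]=[CH2:8])c1`. Here C4 still holds the furan, but it is now a stereocentre that also carries C3. C5 and O9 have become an aldehyde, and C2 and C8 are a terminal vinyl group. Reading one drawing against the other gives the list of changes. C3-C4 forms. O9-C8 breaks. C5-O9 rises to a double bond, and so does C8-C2. C3-C5 drops to a single bond, and C2-C4 likewise. At the transition state the reacting atoms form a ring of six atoms, which the calculation finds as a boat.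

That leaves the things a drawing cannot tell. How high is the climb? Where on the way does the top lie? Do the carbon-oxygen break and the carbon-carbon closure go hand in hand, or one after the other?

Two conventions are needed for the walk along the path. For energies, unless something else is named, an energy here is an electronic energy at B3LYP-D3(BJ)/def2-SVP in the gas phase, and a barrier is counted from the minimum at the reactant end of the path. For the bonds, by bond order is meant the Wiberg bond order in the IAO basis, by charge the IAO charge.

Begin at the reactant end and look at the two ends that have to meet, C3 and C4, and at the ether link from O9 to C8. The computed path shows that at 4% of the stretch of the path in which the bonds change the electronic energy at B3LYP-D3(BJ)/def2-SVP in the gas phase is 17.9 kcal/mol above the minimum at the reactant end of the path, with C3-C4 at 2.84 Å (bond order 0.02), O9-C8 at 1.57 Å (0.82).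

The next thing to look for is the top of the hill and how the same two contacts stand there. In the calculation, at 41% of that stretch the energy is 32.9 kcal/mol, with C3-C4 at 2.53 Å (bond order 0.25), O9-C8 at 2.11 Å (0.30). The same place is marked in its own right: the transition state lies at 41% of the stretch of the path in which the bonds change. Read as a height, the optimised saddle point stands for a barrier of 32.9 kcal/mol in electronic energy above the minimum at the reactant end of the path at B3LYP-D3(BJ)/def2-SVP in the gas phase. A single-point energy on the same geometries yields a barrier of 39.9 kcal/mol in electronic energy above the minimum at the reactant end of the path at ωB97M-V/def2-TZVP//B3LYP-D3(BJ)/def2-SVP in the gas phase.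

Now the question of timing. Each bond has a point at which it has gone through the middle of its change. For the ether link, O9-C8 is half changed at 29% of the stretch of the path in which the bonds change. For the new carbon-carbon contact, C3-C4 is half changed at 62% of that stretch. As for the sequence, along the path O9-C8 changes before C3-C4. On the number of stages, the path runs in one stage.

What remains is the product end, where the things to check are the new link at the furyl-bearing carbon and the distance of the aldehyde oxygen from its old partner. At that end, at 100% of the stretch of the path in which the bonds change the electronic energy at B3LYP-D3(BJ)/def2-SVP in the gas phase is 6.3 kcal/mol above the minimum at the reactant end of the path, with C3-C4 at 1.67 Å (bond order 0.89), O9-C8 at 2.59 Å (0.01).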